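`COC(=O)[c:5]1[n:6][n:1][cH:11][n:7][n:8]1.CO[C:3]#[C:10]C`

Two bonds to make, C5-C10 and C11-C3, and none to break outright: `COC(=O)[c:5]1[n:6][n:1][cH:11][n:7][n:8]1.CO[C:3]#[C:10]C>>COC(=O)[C@:5]12[N:6]=[N:1][C@H:11]([N:7]=[N:8]1)[C:3](OC)=[C:10]2C`. As drawn, from left to right, this step is a Diels-Alder reaction of an azine with an alkyne.

The azine is `COC(=O)[c:5]1[n:6][n:1][cH:11][n:7][n:8]1`, a six-membered ring of four nitrogens and two carbons. Going round it: C5, N6, N1, C11, N7, N8, and back to C5. The two ring carbons stand opposite each other, with a pair of nitrogens on each side, N6 and N1 on one, N8 and N7 on the other. C5 carries the methyl ester group, attached through its carbonyl carbon; C11 carries a hydrogen. The alkyne is `C[C:10]#[C:3]OC`, and its two ends differ: C3 carries a methoxy group through its oxygen, C10 a methyl group. The labels pair C10 with the ester-bearing C5 and C3 with the hydrogen-bearing C11. The triple bond C10-C3 drops to a double bond. In the ring, C5-N6, C5-N8, N1-C11 and N7-C11 each drop to a single bond, while N6-N1 and N8-N7 each rise to a double bond. The product `CO[C:3]1=[C:10](C)[C@:5]2(C(=O)OC)[N:8]=[N:7][C@H:11]1[N:1]=[N:6]2` is bicyclic: C5 and C11 are bridgeheads, linked by three bridges of two atoms each. C5 now bears the ester group, C10, N6 and N8; C11 bears its hydrogen, C3, N1 and N7.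

In this class two molecules meet at the saddle point; level, geometries and harmonic frequencies: B3LYP-D3(BJ)/def2-SVP, gas phase; both barriers count from the separated molecules. The zero-point energy is the vibrational energy left at absolute zero; the saddle point's share less the starting point's is added to the electronic barrier. This step's barrier is 10.3 kcal/mol in electronic energy and 11.6 kcal/mol with zero-point energy: a correction of +1.3 kcal/mol. In the 182 steps counted for this class the median correction is +1.1 kcal/mol, four in five from +0.8 kcal/mol to +1.5 kcal/mol; this step's correction lies inside that range. Add 1.1 kcal/mol to a further step's electronic barrier to estimate its barrier with zero-point energy; of the class's counted steps at least four in five lay within the margin, 0.4 kcal/mol. This step's own sum, 11.4 kcal/mol, misses the computed 11.6 kcal/mol by 0.2 kcal/mol: inside the margin.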